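Student: How would you size up this ethyl shift from one nitrogen to the other before seeing any computed number, and how far off would such a forecast be?

Tutor: Let me take it in the sequence a forecaster followed who saw only the drawn structures. The forecaster pictured a shift of an alkyl group across the nitrogen-nitrogen bond. The starting molecule is `C[C:4](C)=[N:1][N:6](C)[CH2:5]C`. In it N6 carries a methyl group and the ethyl group, whose methylene carbon is C5. N6 is singly bonded to N1, and N1 is doubly bonded to C4, which bears two methyl groups. The product is `C[C:4](C)=[N+:1]([N-:6]C)[CH2:5]C`. There the ethyl group sits on N1, which is drawn with a formal positive charge, and N6 keeps only its methyl group and is drawn with a formal negative charge. Reading one drawing against the other, C5-N6 breaks and C5-N1 forms.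

From there the forecaster reasoned that C5 would have to pass through a bridged arrangement, partly bound to both nitrogens at once. It reasoned that such a passage should be costly, since the migrating carbon is saturated and would have no lone pair or pi system to support a bridging position. The forecaster argued that N1 would have to take on a further substituent while already doubly bonded. It thought that the negative charge left on N6 would find poor support in a single methyl group. The methyl groups on C4 were expected to help only slightly. That reasoning led it to the barrier it guessed.

On the position of the transition state, the forecaster reasoned that a product with separated charges should lie above the neutral starting molecule in energy. It concluded that the transition state should therefore look like the product and come late along the path.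

On the geometry, the forecaster pictured C5 roughly midway between the two nitrogens, and it expected both partial bonds to be stretched beyond ordinary single bonds. It thought that C5 would sit somewhat closer to N1 on account of the late character.

Now to the calculation, beginning with geometry. As a reference for the bond that is given up, the optimised structure has C5-N6 measuring 1.46 Å at the reactant end of the path. The bond that replaces it ends as C5-N1 measuring 1.48 Å at the product end of the path. At the saddle point the new contact appears as C5-N1 measuring 1.93 Å at the transition state. On that distance, the forecast of 1.95 Å for C5-N1 is 0.02 Å longer than the calculated value and counts as a hit. The departing contact shows up as C5-N6 measuring 2.04 Å. The forecast of 2.05 Å for C5-N6 is 0.01 Å longer than the calculated value and counts as a hit.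

Lengths tell only part of how far a bond has come, and bond orders tell the rest. One convention is needed here: by bond order is meant the Wiberg bond order in the IAO basis, by charge the IAO charge, at B3LYP-D3(BJ)/def2-SVP. The saddle point then shows a C5-N1 bond order of 0.41 at the transition state and a C5-N6 bond order of 0.40. Set against the full change of each bond, C5-N1 stands at 43% of its change in bond order, and C5-N6 stands at 62% of its change in bond order. On average the two forming and breaking bonds stand at 52% of their change in bond order. Where does that place the saddle point along the path? The blind forecast that the transition state would be late does not hold: the transition state is central.

That leaves the energies, and they too need their convention stated once: barriers are counted from the minimum at the reactant end of the path; unless something else is named they are given in electronic energy, in the gas phase, at ωB97M-V/def2-TZVP//B3LYP-D3(BJ)/def2-SVP. Between the two ends, the computed result is a 30.2 kcal/mol reaction energy in electronic energy between the minima at the two ends of the path at ωB97M-V/def2-TZVP//B3LYP-D3(BJ)/def2-SVP in the gas phase. For the climb itself the calculation finds a barrier in electronic energy above the minimum at the reactant end of the path at ωB97M-V/def2-TZVP//B3LYP-D3(BJ)/def2-SVP in the gas phase that comes to 89.6 kcal/mol. As to the height, the blind forecast of 55.0 kcal/mol for the barrier in electronic energy above the minimum at the reactant end of the path at ωB97M-V/def2-TZVP//B3LYP-D3(BJ)/def2-SVP in the gas phase lies 34.6 kcal/mol under the calculated value.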